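The methylseleno member: `CC(=O)/[CH:3]=[N+:7](\C)[CH2-:2].C[Se][CH:1]=[CH2:5]>>C[Se][C@@H:1]1[CH2:2][N:7](C)[C@H:3](C(C)=O)[CH2:5]1`. The trifluoromethyl member: `CC(=O)/[CH:3]=[N+:7](\C)[CH2-:2].FC(F)(F)[CH:1]=[CH2:5]>>CC(=O)[C@@H:3]1[N:7](C)[CH2:2][C@H:1](C(F)(F)F)[CH2:5]1`. The pair shown is made of two reactions of a single class: from left to right as drawn, a 1,3-dipolar cycloaddition of an azomethine ylide to an alkene each time.

One group is changed: C1 carries a methylseleno group, bound through selenium, in the methylseleno member and a trifluoromethyl group, bound through its carbon, in the trifluoromethyl member. Each left-hand side holds two molecules. One is the azomethine ylide, shared by both members: C2 is a methylene end with a formal minus charge, N7 has a formal plus charge and a methyl group, and C3 carries an acetyl group. The other is the alkene, with C5 as its methylene end and C1 as the carbon bearing the changed group. Each right-hand side is one neutral molecule with a five-membered ring of C1, C2, N7, C3 and C5. Two bonds are new in both members: C3-C5 forms and C2-C1 forms. C5-C1 drops to a single bond. The double bond drawn at N7 is gone, and so are the formal charges on C2 and N7. The changed group sits directly on C1, an atom whose bonds change: an alkene carbon on the left, a ring carbon bonded to C2 and C5 on the right.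

The four numbers rest on the structures optimised at B3LYP-D3(BJ)/def2-SVP, on which the harmonic frequencies are computed at the same level; the reaction energies compared come from the single level B3LYP-D3(BJ)/def2-SVP, for the gas phase; a difference of 1.0 kcal/mol or less is too close to call; above that, the lower reaction energy is the more negative or less positive one; for both members the reaction energy is taken between the separate, relaxed molecules of the two sides, right-hand side less left-hand side; the conditions behind a free energy are an ideal gas at 1 atm for each molecule, and 298.15 K; both reactions join two molecules into one; the entropy lost with the free motion of two molecules enters only the free energy, with a plus sign. In electronic energy the reaction energy of the methylseleno member is -52.7 kcal/mol and that of the trifluoromethyl member -55.8 kcal/mol; the two differ by 3.1 kcal/mol, with the trifluoromethyl member the lower. In free energy the methylseleno member shows a reaction energy of -34.9 kcal/mol, the trifluoromethyl member one of -37.3 kcal/mol; the difference comes to 2.4 kcal/mol, and the lower value belongs to the trifluoromethyl member. Run the trifluoromethyl member's reaction forwards and the methylseleno member's backwards, on paper: the energy of that exchange is the trifluoromethyl member's reaction energy less the methylseleno member's. As the kind of energy changes, the methylseleno member's reaction energy shifts by +17.8 kcal/mol, the trifluoromethyl member's by +18.5 kcal/mol; the difference between the two changes by 0.7 kcal/mol, from -3.1 kcal/mol to -2.4 kcal/mol. From 354 reactions of this class 381 pairs were formed and counted: one reaction energy shifts by 18.6 kcal/mol and a pair's difference by 0.5 kcal/mol (median sizes); in eight pairs out of ten the difference changes by 1.0 kcal/mol at most; for the 298 pairs that can be ranked in electronic energy, the ranking in free energy is the same in 278, reversed in none and too close to call in 20; this pair was itself counted. Given a further pair from this class, the difference in electronic energy serves as the estimate in free energy, to within 1.0 kcal/mol eight times out of ten; in 278 of the 298 ranked pairs the lower member stays the same; for a single reaction energy the median shift is 18.6 kcal/mol, two times the difference's 0.5 kcal/mol or more; whether the harmonic treatment is right in itself, these counts do not say. The rule, applied to this pair, misses by 0.7 kcal/mol, within the 1.0 kcal/mol allowed; and the trifluoromethyl member keeps the lower reaction energy from electronic energy to free energy.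

How often such an estimate holds was counted on some computed cases of the class; for further cases it may hold less often.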